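`Br[c:5]1[cH:8][cH:7]o[cH:1]1.NC(=O)[CH:2]=[CH2:6]`

The bonds to be made run between C1 and C7 of the ring in `Br[c:5]1[cH:8][cH:7]o[cH:1]1` and C2 and C6 of `NC(=O)[CH:2]=[CH2:6]`. Two bonds form, and none breaks outright. C2-C6 drops to a single bond, C7-C8 and C5-C1 each drop to a single bond, and C8-C5 rises to a double bond. The bromine stays on C5 and the amide group stays on C2.

Which carbon goes to which? C1 and C7 are the two ring carbons bonded to oxygen, and they are not alike: C1 is joined to C5, the carbon that bears the bromine. On the para paths C7-C2 and C1-C6 form; on the meta paths C7-C6 and C1-C2 form. Each pairing goes by two names, exo and endo, with the same bonds changing. Four products stand at the ends of the paths: `NC(=O)[C@@H:2]1[CH2:6][C@@H:1]2O[C@H:7]1[CH:8]=[C:5]2Br` by exo para, `NC(=O)[C@H:2]1[CH2:6][C@@H:7]2[CH:8]=[C:5](Br)[C@H:1]1O2` by exo meta, `NC(=O)[C@@H:2]1[CH2:6][C@@H:7]2[CH:8]=[C:5](Br)[C@H:1]1O2` by endo meta and `NC(=O)[C@@H:2]1[CH2:6][C@H:1]2O[C@@H:7]1[CH:8]=[C:5]2Br` by endo para. In each product the six carbons C1, C5, C8, C7, C2 and C6 form a ring, with the oxygen bridging C1 and C7.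

Three questions stand open. How far have the new bonds come at each transition state, how high is each barrier, and do any of the paths stand apart in those barriers? On all four paths the reacting atoms form a ring of six atoms at the transition state, with the amide carbonyl group s-cis to the reacting C2-C6 double bond.

How far a bond has come is read from its bond order, and the bond orders are of Wiberg's kind, in the IAO basis, at B3LYP-D3(BJ)/def2-SVP. Take the exo para path, which joins C1 to C6 and C7 to C2. Its saddle point shows lengths of 2.33 Å for C7-C2 and 1.96 Å for C1-C6 at the transition state of the exo para path. C7-C2 has covered 34% of the way to its product bond order, and C1-C6 has covered 54% of the way to its product bond order. How high does this path stand? For all that comes next, energies are given in electronic energy at ωB97M-V/def2-TZVP//B3LYP-D3(BJ)/def2-SVP in the gas phase, unless something else is named, and a barrier is counted from the separated molecules. The calculation comes to a barrier on the exo para path of 17.9 kcal/mol in electronic energy above the separated molecules at ωB97M-V/def2-TZVP//B3LYP-D3(BJ)/def2-SVP in the gas phase.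

The exo meta path joins the ring to the alkene the other way round, through C7-C6 and C1-C2. C1-C2 at the transition state of the exo meta path, 2.23 Å, is longer than C7-C6, 2.03 Å. C7-C6 has covered 51% of the way to its product bond order at the transition state of the exo meta path, while C1-C2 has covered 38% of the way to its product bond order. This route shows a barrier on the exo meta path of 18.1 kcal/mol in electronic energy above the separated molecules at ωB97M-V/def2-TZVP//B3LYP-D3(BJ)/def2-SVP in the gas phase.

The endo meta path forms the same two bonds under its other name. C7-C6 at the transition state of the endo meta path, 1.96 Å, is shorter than C1-C2, 2.34 Å. C7-C6 has covered 54% of the way to its product bond order at the transition state of the endo meta path, while C1-C2 has covered 35% of the way to its product bond order. Here the calculation has a barrier on the endo meta path of 17.6 kcal/mol in electronic energy above the separated molecules at ωB97M-V/def2-TZVP//B3LYP-D3(BJ)/def2-SVP in the gas phase.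

The endo para path returns to the pairing of C7 with C2 and C1 with C6. The optimised structure has lengths of 2.34 Å for C7-C2 and 1.96 Å for C1-C6 at the transition state of the endo para path. C7-C2 has covered 34% of the way to its product bond order, and C1-C6 has covered 54% of the way to its product bond order. This path comes to a barrier on the endo para path of 16.7 kcal/mol in electronic energy above the separated molecules at ωB97M-V/def2-TZVP//B3LYP-D3(BJ)/def2-SVP in the gas phase.

Do any of these barriers stand apart? For the two endo paths, the barrier in electronic energy above the separated molecules at ωB97M-V/def2-TZVP//B3LYP-D3(BJ)/def2-SVP in the gas phase of the endo para path and that of the endo meta path lie 0.9 kcal/mol apart, which counts as about the same, and the endo para path and the endo meta path lie too close to name a winner. Set beside its exo partner, the barrier in electronic energy above the separated molecules at ωB97M-V/def2-TZVP//B3LYP-D3(BJ)/def2-SVP in the gas phase on the endo para path, 16.7 kcal/mol, is lower than that on the exo para path, 17.9 kcal/mol. Across the two pairings, the barrier in electronic energy above the separated molecules at ωB97M-V/def2-TZVP//B3LYP-D3(BJ)/def2-SVP in the gas phase on the endo meta path, 17.6 kcal/mol, and that on the exo para path, 17.9 kcal/mol, are about the same. The remaining contrast is this one: the barrier in electronic energy above the separated molecules at ωB97M-V/def2-TZVP//B3LYP-D3(BJ)/def2-SVP in the gas phase on the exo meta path, 18.1 kcal/mol, is higher than that on the endo para path, 16.7 kcal/mol. The four paths span a range of 1.4 kcal/mol between the lowest and the highest value of the barrier in electronic energy above the separated molecules at ωB97M-V/def2-TZVP//B3LYP-D3(BJ)/def2-SVP in the gas phase in the series.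

What sets the transition states apart? Which new bond has come further on the para paths? At the transition state of the exo para path, C7-C2 is less advanced than C1-C6, and C1-C6 is further along than C7-C2 at the transition state of the endo para path. Where on the way from the starting molecules to the products does each transition state stand? The transition state is central in all four paths.

What of the two sides of the reaction, with the four products in view? In rising order of the reaction energy in electronic energy between the separate, relaxed molecules of the two sides at ωB97M-V/def2-TZVP//B3LYP-D3(BJ)/def2-SVP in the gas phase: the exo para path, -18.9 kcal/mol, and the exo meta path, -18.6 kcal/mol, about the same; the endo para path, -17.1 kcal/mol, and the endo meta path, -16.9 kcal/mol, about the same.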